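Student: How does `CC(C)C(N)=O` give up a hydrogen molecule in one elementary step, and what does the saddle point look like?

Tutor: Begin with the drawing, `C[CH:8](C)[C:9](=[O:5])[NH2:4]>>[H]/[N:4]=[C:9]1\[O:5][C:8]1(C)C.[H][H]`. C8 carries two methyl groups, the hydrogen H8 and the carbonyl carbon C9. C9 bears the oxygen O5 and the nitrogen N4, and N4 holds two hydrogens, one of them H4. In the product, C8, C9 and O5 make up a three-membered ring, and N4 keeps a single hydrogen. Comparing the two sides, C8-H8 breaks and N4-H4 breaks, while H8-H4 forms and C8-O5 forms.

Before any number, here is what a forecaster made of the structures alone. The forecaster reasoned that breaking two strong bonds to hydrogen in a cramped arrangement should be costly. It thought that the two methyl groups on C8 would support positive character there, with H8 leaving as a hydride toward an acidic H4, and that this pairing should take something off the barrier. The forecaster expected the hydrogen molecule to be close to finished at the saddle point, with H8-H4 stretched somewhat beyond its final length. It reasoned that H8 should depart readily from C8 and attach itself to H4, so that H4 would stay partly bound to N4 at a stretched distance. From those two lengths the forecaster judged that the loss of N4-H4 would be further along than the making of H8-H4.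

The data set of Grambow, Pattanaik and Green gives the saddle point and the energies at B97-D3/def2-mSVP: electronic energies in the gas phase, each side as the set optimised it, the molecules of a side together as one complex. Ours, at B3LYP-D3(BJ)/def2-SVP on the set's geometries, are the bond orders (Wiberg, IAO basis), the IAO charges and any energy named at that level. The set checked that the motion of the imaginary mode fits the bonds that change, and it reports no path followed down from the saddle point.

At the saddle point the reacting atoms form a ring of six atoms, and the optimised structure has lengths of 0.85 Å for H8-H4 and 2.13 Å for C8-O5 and 1.81 Å for C8-H8 and 1.59 Å for N4-H4 at the transition state. For scale on the breaking bonds, the amide shows a C8-H8 distance of 1.10 Å in the reactant and an N4-H4 distance of 1.01 Å. On the new bond between the hydrogens, the blind forecast of 0.95 Å for H8-H4 at the transition state was 0.10 Å too long, which counts as a hit. For the bond from nitrogen to hydrogen, the forecast of 1.40 Å for N4-H4 was 0.19 Å too short.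

How far has each bond come? Among the breaking bonds, C8-H8 has made 77% of its change in bond order, and N4-H4 has made 75% of its change in bond order. Among the forming bonds, H8-H4 has made 64% of its change in bond order, and C8-O5 has made 30% of its change in bond order. C8-H8 and N4-H4 are about equally far along at the transition state. The ring closure stands apart: at the transition state, H8-H4 is further along than C8-O5. The blind forecast that N4-H4 would be further along than H8-H4 at the transition state has the numbers leaning in its favour: they put N4-H4 ahead, though not by enough on every measure for a firm call. As to the overall position, the saddle point is late.

How high is the climb? The calculation finds a barrier of 85.7 kcal/mol above the reactant. The blind forecast of 96.0 kcal/mol for the barrier was 10.3 kcal/mol too high. The two sides differ by a 60.0 kcal/mol reaction energy. The way back then has a reverse barrier of 25.7 kcal/mol above the products' complex.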